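In `N#Cc1cccc([C:5]#[CH:9])c1.C[S:4][OH:7]>>C[S@:4]([C:5](c1cccc(C#N)c1)=[CH2:9])=[O:7]` I have to make C9-H7 and C5-S4, and I have to break O7-H7. The step drawn here, read from left to right, is a syn addition of a sulfenic acid to an alkyne over five centres, giving the vinyl sulfoxide. Partner A is `[CH:9]#[C:5]c1cccc(C#N)c1`, which bears C5 and C9, and partner B is `C[S:4][OH:7]`, which bears H7, S4 and O7. I take the atoms one at a time. C5 carries the ring with the cyano group. C9 is the end carbon of the alkyne and carries its own hydrogen. S4 carries the methyl group and O7, and O7 carries H7. In the product, S4 is bonded to the methyl carbon, O7 and C5, and the former H7 sits on C9. H7 has to cross from O7 to C9. That gives me my questions. How stretched are the three bonds at the saddle point? Does H7 leave O7 as it reaches C9? How high is the barrier? Where does the step end?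

I go to the geometry now. The optimised saddle point has 1.46 Å for C9-H7 and 2.39 Å for C5-S4 and 1.15 Å for O7-H7 at the transition state. The ends of the path give me the scale: O7-H7 measuring 0.97 Å at the reactant end of the path, C9-H7 measuring 1.10 Å at the product end of the path and C5-S4 measuring 1.84 Å.

Next I need a measure of progress. Bond orders are Wiberg bond orders in the IAO basis and charges are IAO charges, at B3LYP-D3(BJ)/def2-SVP. How far has each bond come? C5-S4 has made 44% of its change in bond order at the transition state. C9-H7 has made 37% of its change in bond order, and O7-H7 has made 37% of its change in bond order. That brings me to the hydrogen. O7-H7 and C9-H7 are about equally far along at the transition state, and along the path O7-H7 and C9-H7 change together. Where does the saddle point lie between the two ends? The three forming and breaking bonds have made 39% of their change in bond order on average at the transition state, and the transition state is early. Along the path the bonds change in one stage.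

Which partner gives electrons? Partner B has given up 0.19 e of charge at the transition state, and partner A has taken up 0.19 e of charge at the transition state.

What moves in the crossing itself? The saddle point has a single imaginary frequency of 796i cm-1. C9-H7 makes up 56% of the stretching of the three forming and breaking bonds in the imaginary mode, and O7-H7 makes up 43% of the stretching of the three forming and breaking bonds in the imaginary mode.

Now I turn to the energies. Unless something else is named, barriers are counted from the complex of the two partners and given in free energy (harmonic, 1 M), in the gas phase, at ωB97M-V/def2-TZVP//B3LYP-D3(BJ)/def2-SVP. How high is the climb? The calculation gives a 17.9 kcal/mol barrier at ωB97M-V/def2-TZVP//B3LYP-D3(BJ)/def2-SVP in the gas phase, in free energy (harmonic, 1 M), above the complex of the two partners. Where does the step end? It ends with a reaction energy of -20.7 kcal/mol at ωB97M-V/def2-TZVP//B3LYP-D3(BJ)/def2-SVP in the gas phase, in free energy (harmonic, 1 M), between the minima at the two ends of the path.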